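Which groups sit on or next to the reacting atoms of this reaction, `C/[N:6]=[N+:5](\C)[N-:1]C(=O)C(F)(F)F.C/[CH:3]=[CH:7]/CC#N>>C[N:6]1[N:5](C)[N:1](C(=O)C(F)(F)F)[C@H:3](C)[C@H:7]1CC#N`?

The three-nitrogen partner `C/[N:6]=[N+:5](\C)[N-:1]C(=O)C(F)(F)F` is a chain of N6, N5 and N1. N6 and N5 each carry a methyl group, and the double bond of the chain stands between these two atoms. N1, at the other end, carries a trifluoroacetyl group through its carbonyl carbon. As drawn, N5 bears a formal plus charge and N1 a formal minus charge. The other partner, `C/[CH:3]=[CH:7]/CC#N`, has one carbon-carbon double bond, C7-C3, drawn trans. C3 carries a methyl group, and C7 carries a cyanomethyl group.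

Which ends of the two partners meet? The product `C[C@@H:3]1[C@@H:7](CC#N)[N:6](C)[N:5](C)[N:1]1C(=O)C(F)(F)F` answers that from its connections. N6 is bonded to C7, and N1 is bonded to C3. The methyl-bearing N6 is thus joined to the carbon with the cyanomethyl group, and the acylated N1 to the carbon with the methyl group.

What happens to the bonds already there? Two bonds form in the same step, N6-C7 and N1-C3. N6-N5 drops to a single bond, and C7-C3 drops to a single bond. N5-N1 is drawn single on both sides, and the formal charges are gone from the drawn product. No bond inside the trifluoroacetyl group or the cyano group changes as drawn.

What does the product look like? It is a ring of five atoms, three nitrogens in a row and two carbons, and each ring atom carries one of the groups named above. C3 and C7 each keep one hydrogen and are drawn as stereocentres.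

What shape does the step pass through? At the saddle point the reacting atoms form a ring of five atoms, and the arrangement is endo.

How high is the barrier of this step?

Energies are electronic, at B3LYP-D3(BJ)/def2-SVP; the barrier is counted from the complex of the two partners; each number in a solvent rests on single points at the gas-phase geometries and is set against the gas phase; 0.5 kcal/mol or less counts as about the same. The calculation gives this step a barrier of 13.8 kcal/mol in the gas phase.

In acetonitrile the conductor-like model raises the barrier by 1.5 kcal/mol and SMD raises it by 1.6 kcal/mol. In toluene the conductor-like model raises the barrier by 0.8 kcal/mol and SMD raises it by 0.6 kcal/mol. Acetonitrile leaves the barrier 0.7 kcal/mol above where toluene leaves it, both in the conductor-like model.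

The charges are IAO charges. The labelled atoms are, as drawn, the three chain nitrogens N1, N5 and N6 and the two carbons of the double bond, C3 and C7; at them N6-C7 forms, N1-C3 forms, N6-N5 drops to a single bond, C7-C3 drops to a single bond, and N5-N1 is drawn single on both sides. The labelled atoms bear 0.32 e less charge, whatever its sign, at the transition state than at the reactant end of the path. Take 100 steps computed alike whose labelled atoms bear over 0.10 e less charge, signs aside, at the transition state: acetonitrile in the conductor-like model lowers the barrier in 31 of them, leaves it about the same in 35 and raises it in 34; this step is among the 34 with the higher barrier; in SMD acetonitrile raises this step's barrier.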